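`C[C:2](Oc1ccc(Cl)cc1)([C:7](=O)[N:8]1[CH2:4][CH2:3][CH:9]([CH2:5][CH2:6]1)[NH:1]C(Nc1ccc(Br)cc1)=O)C`

The molecule has a piperidine ring in the middle and a pair of benzene rings at opposite ends, each reached through a chain. From N8 the chain runs to the carbonyl carbon C7 and on to C2, which holds a pair of methyl groups and an oxygen leading to the chlorophenyl ring. From C9, across the ring from N8, the other chain starts at N1 and passes through a urea to the bromophenyl ring.

`C[C:2](Oc1ccc(Cl)cc1)([C:7](=O)[N:8]1[CH2:4][CH2:3][CH:9]([CH2:5][CH2:6]1)[NH:1]C(Nc1ccc(Br)cc1)=O)C`

The moving part is the ring path C6-C5-C9-C3-C4-N8, with the amide on N8 and the urea on C9 carried along. The motion is a piperidine ring moving out of its chair. The chains themselves stay attached at the same atoms throughout. Energies and geometries were taken from OrbMol v2, a neural network potential.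

The drawing leaves several things open. Which way does N1 stand on C9 at the start? What shape does the ring reach at the end? Does the ring keep its pucker on the way? Does N8 stay flat under its amide, or turn pyramidal as the carbons fold? Does the amide twist about C7-N8? What does the trip cost?

The chair is the one in which N1 on C9 is axial. Whether this chair is the lower of the two was not computed. The ring begins as a chair and finishes as a twist-boat. At the transition state the total pucker of the ring comes to 0.54 Å; it is 0.55 Å in the chair and 0.78 Å in the twist-boat. Now look at the nitrogen end of the ring. The total of the bond angles around N8 is about 360° in the chair, 360° at the transition state and about 360° in the twist-boat. The tilt about C7-N8, counted from flat, is about 5° in the transition state.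

The potential approximates ωB97M-V with def2-TZVPD. Now for the energies along this path. Energies are gas-phase electronic energy, counted from the starting form. Getting from the chair to the saddle point takes a barrier of 10.4 kcal/mol. The barrier belongs to a single starting conformer. Counted from the start, the final form is 2.7 kcal/mol higher. The twist-boat faces a return barrier of 7.7 kcal/mol. Other ways out of this chair, and the other chair, were not computed.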